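`CN(C)C(=O)[C:1]1=[CH:9][CH:5]=[CH:8][C@@H:7]1[SiH:6](C)C`

A dimethylsilyl group sits on C7 in `CN(C)C(=O)[C:1]1=[CH:9][CH:5]=[CH:8][C@@H:7]1[SiH:6](C)C`: its silicon, Si6, carries one hydrogen and two methyl groups, and C7 carries one hydrogen as well as Si6. C7 is the saturated carbon of the ring and a stereocentre as drawn. Its two ring neighbours differ. C1 bears a dimethylamide group, attached through the carbonyl carbon, and has no hydrogen; C8 bears one hydrogen and nothing else. The remaining ring atoms, C9 and C5, each bear one hydrogen, with C9 next to C1 and C5 next to C8. The ring of this molecule holds five carbon atoms and two carbon-carbon double bonds, and the amide nitrogen carries two methyl groups.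

The reaction as drawn, `CN(C)C(=O)[C:1]1=[CH:9][CH:5]=[CH:8][C@@H:7]1[SiH:6](C)C>>CN(C)C(=O)[C:1]1=[CH:7][C@@H:8]([SiH:6](C)C)[CH:5]=[CH:9]1`, takes place within this one molecule and keeps the ring. Si6 passes from C7 to C8: Si6-C8 forms and Si6-C7 breaks. Around the ring the double bonds change places: C7-C1 rises to a double bond, C5-C9 rises to a double bond, C8-C5 drops to a single bond and C9-C1 drops to a single bond.

The product, `CN(C)C(=O)[C:1]1=[CH:7][C@@H:8]([SiH:6](C)C)[CH:5]=[CH:9]1`, is an isomer of the reactant. C8 is now the saturated ring carbon and the stereocentre, with Si6 and one hydrogen on it. C7 keeps its one hydrogen and is now an alkene carbon. The dimethylamide group stays on C1, and Si6 keeps its hydrogen and its two methyl groups. In the reactant the silyl-bearing carbon is bonded directly to C1; in the product C7 stands between C1 and the silyl-bearing carbon.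

As drawn, this reaction is a [1,5]-sigmatropic shift of a silyl group around a cyclopentadiene ring; a card of that class is counted over 43 such reactions that we have computed ourselves, each with a path that joins its two ends; all of them are computed here along the path that moves the silyl group from the saturated ring carbon to the neighbouring ring carbon on the side away from the ring's other group, and start from a 5-(dimethylsilyl)cyclopentadiene with a group at position 1, a 5-silylcyclopentadiene with a group at position 1 or a 5-(trimethylsilyl)cyclopentadiene with a group at position 1; the card was counted without this reaction, of which the same holds. A barrier counts from the minimum at the reactant end of the path; all energies are electronic, at ωB97M-V/def2-TZVP//B3LYP-D3(BJ)/def2-SVP in the gas phase. The card's barriers have a median of 12.8 kcal/mol, which is the card's estimate for this reaction; eight of ten lie between 12.3 kcal/mol and 14.3 kcal/mol. The card's test on itself: each member is left out in turn and given the median of the others; the mean absolute error is 0.7 kcal/mol, and 91% of the estimates lie within two kcal/mol. Calculated, this reaction's barrier is 12.4 kcal/mol. Against the card's middle eight tenths this barrier lies at the span's lower edge. At 0.4 kcal/mol too high, the estimate's miss is about as large as the card's mean error of 0.7 kcal/mol. At the saddle point, for Si6-C8 the card's middle eight tenths run from 2.14 Å to 2.20 Å; the median of all, 2.15 Å, is the estimate; the calculated length, 2.22 Å, lies 0.07 Å from it; for Si6-C7 the card's middle eight tenths run from 2.14 Å to 2.19 Å; the median of all, 2.16 Å, is the estimate; the calculated length, 2.19 Å, lies 0.03 Å from it. As judged by how far its bonds have changed, the saddle point is central.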